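The reaction `CO[C:5]1=[CH:9][CH:2]=[CH:7]C1.c1coc(C[CH:1]=[O:4])n1>>CO[C@:5]12C[C@H:7]([CH:2]=[CH:9]1)[C@H:1](Cc1ncco1)[O:4]2` joins a cyclopentadiene bearing a methoxy group on C5 to an aldehyde whose C1 carries a methylene link to a five-membered ring of carbon, oxygen and nitrogen. Two bonds form, C7-C1 and C5-O4, and they give the bridged bicyclic ether `CO[C@@:5]12[CH:9]=[CH:2][C@@H:7](C1)[C@H:1](Cc1ncco1)[O:4]2`. In the same step, C1-O4 drops to a single bond, C7-C2 and C9-C5 drop to single bonds, and C2-C9 rises to a double bond. The second member has an ethyl group on C5 in place of the methoxy group, the diene `CCC1=CC=CC1`, with the same aldehyde. The group that varies therefore stands directly on a reacting atom, the one that takes up the new bond to O4. Both members go through an endo transition state in which the reacting atoms form a ring of six atoms.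

From the structures one would expect positive charge to gather on C5 at the transition state. The forecaster reasoned that C7-C1 would form first and that C5-O4 would lag. A methoxy group should ease that charge through its oxygen lone pair, while an ethyl group would help only weakly by induction. The forecaster argued that the methoxy diene would be richer in electrons as well. The forecaster concluded that the methoxy member would have the lower barrier and that a definite gap would separate the two barriers.

The setting, unless another is named: electronic energy, ωB97M-V/def2-TZVP//B3LYP-D3(BJ)/def2-SVP, the gas phase, with a barrier measured from the separated molecules. On the direction, the blind forecast that the methoxy member would have the lower barrier holds: the barrier in electronic energy above the separated molecules at ωB97M-V/def2-TZVP//B3LYP-D3(BJ)/def2-SVP in the gas phase for the methoxy member, 10.0 kcal/mol, is lower than that for the ethyl member, 13.6 kcal/mol. In the calculation, the barrier in electronic energy above the separated molecules at ωB97M-V/def2-TZVP//B3LYP-D3(BJ)/def2-SVP in the gas phase of the methoxy member lies 3.6 kcal/mol below that of the ethyl member. For the size of that gap, the blind forecast of 4.0 kcal/mol for the gap by which the methoxy member would lie below the other, both barriers taken in electronic energy above the separated molecules at ωB97M-V/def2-TZVP//B3LYP-D3(BJ)/def2-SVP in the gas phase, came out 0.4 kcal/mol too large, which counts as a hit. Beside that stands a second pair of barriers: the barrier in electronic energy above the separated molecules at B3LYP-D3(BJ)/def2-SVP in the gas phase for the ethyl member, 9.9 kcal/mol, is higher than that for the methoxy member, 6.6 kcal/mol.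

The two transition states can now be read bond by bond. Charges are IAO charges and bond orders are Wiberg bond orders in the IAO basis, at B3LYP-D3(BJ)/def2-SVP. The group that varies stands on C5, and the bond to ask about is C5-O4. At the transition state of the methoxy member, C7-C1 is further along than C5-O4, and C7-C1 is further along than C5-O4 at the transition state of the ethyl member. For the evenness of the bond changes, the synchronicity at the transition state of the ethyl member, 0.74, is larger than that at the transition state of the methoxy member, 0.60. The transition state is central in both members. The two members are about the same in the mean share of their change in bond order that the two forming bonds have made, the charge on C7 and the charge on C1, all at the transition state. At the end of the step, the reaction energy in electronic energy between the separate, relaxed molecules of the two sides at ωB97M-V/def2-TZVP//B3LYP-D3(BJ)/def2-SVP in the gas phase for the ethyl member, -16.7 kcal/mol, and that for the methoxy member, -17.0 kcal/mol, are about the same.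

The two atoms of the new carbon-oxygen bond remain to be looked at. The charge on C5 at the transition state of the methoxy member, 0.33 e, is more positive than that at the transition state of the ethyl member, 0.16 e. The charge on O4 at the transition state of the methoxy member, -0.54 e, is more negative than that at the transition state of the ethyl member, -0.50 e. Does the charge on O4 at the transition state go along with the barrier here?

In this pair the lower barrier in electronic energy above the separated molecules at ωB97M-V/def2-TZVP//B3LYP-D3(BJ)/def2-SVP in the gas phase goes with the more negative charge on O4 at the transition state.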